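In `CC(=O)O[C@H:3]1[CH:5]=[CH:2][CH:7]=[CH:4]1` the acetoxy group and the hydrogen H3 share one ring carbon, C3, the only saturated member of a five-membered carbocycle. C3 is joined on one side to C5 and on the other to C4, and each of these two neighbours is the end of a drawn double bond, so the ring holds a conjugated diene that runs from C5 through C2 and C7 to C4. In the product `CC(=O)O[C:3]1=[CH:5][CH:2]=[CH:7][CH2:4]1` the hydrogen stands on C4 and the ester oxygen is attached to an unsaturated carbon. Reading one drawing against the other, H3-C3 breaks and H3-C4 forms. C3-C5 rises to a double bond, as does C2-C7. C5-C2 drops to a single bond, and so does C7-C4. The step is thus the passage of one hydrogen between two adjacent ring carbons, with the diene displaced by one position around the ring and the acetoxy group left where it was.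

The saddle point and the two minima beside it were optimised at B3LYP-D3(BJ)/def2-SVP; all further levels are single points on these structures. How high is the barrier at the level of the optimisation, and what number does each further level attach to the same step? On convention, energies are given in electronic energy at B3LYP-D3(BJ)/def2-SVP in the gas phase, unless something else is named, and a barrier is counted from the minimum at the reactant end of the path. For the hydrogen transfer the optimisation level gives a barrier of 25.3 kcal/mol in electronic energy above the minimum at the reactant end of the path at B3LYP-D3(BJ)/def2-SVP in the gas phase. The product side comes with a -5.2 kcal/mol reaction energy in electronic energy between the minima at the two ends of the path at B3LYP-D3(BJ)/def2-SVP in the gas phase.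

The next level keeps the name of the first and changes the basis set. Here the calculation finds a barrier of 27.6 kcal/mol in electronic energy above the minimum at the reactant end of the path at B3LYP-D3(BJ)/def2-TZVP//B3LYP-D3(BJ)/def2-SVP in the gas phase. In terms of the shift, set against B3LYP-D3(BJ)/def2-SVP, B3LYP-D3(BJ)/def2-TZVP//B3LYP-D3(BJ)/def2-SVP raises the barrier, counted from the minimum at the reactant end of the path, by 2.3 kcal/mol, both in electronic energy in the gas phase. Its companion is a -3.7 kcal/mol reaction energy in electronic energy between the minima at the two ends of the path at B3LYP-D3(BJ)/def2-TZVP//B3LYP-D3(BJ)/def2-SVP in the gas phase.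

A differently named level comes next, with a barrier of 27.1 kcal/mol in electronic energy above the minimum at the reactant end of the path at M06-2X/6-31G(d)//B3LYP-D3(BJ)/def2-SVP in the gas phase. For this one, set against B3LYP-D3(BJ)/def2-SVP, M06-2X/6-31G(d)//B3LYP-D3(BJ)/def2-SVP raises the barrier, counted from the minimum at the reactant end of the path, by 1.8 kcal/mol, both in electronic energy in the gas phase.

Two levels of one family then stand side by side. For the first of them, set against B3LYP-D3(BJ)/def2-SVP, ωB97X-D/def2-SVP//B3LYP-D3(BJ)/def2-SVP moves the barrier, counted from the minimum at the reactant end of the path, by 0.6 kcal/mol, which counts as about the same, both in electronic energy in the gas phase. For the second, set against B3LYP-D3(BJ)/def2-SVP, ωB97X-D/6-311+G(d,p)//B3LYP-D3(BJ)/def2-SVP raises the barrier, counted from the minimum at the reactant end of the path, by 2.0 kcal/mol, both in electronic energy in the gas phase.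

The remaining level yields a barrier of 26.9 kcal/mol in electronic energy above the minimum at the reactant end of the path at ωB97M-V/def2-TZVP//B3LYP-D3(BJ)/def2-SVP in the gas phase. Between the two minima it has a -2.8 kcal/mol reaction energy in electronic energy between the minima at the two ends of the path at ωB97M-V/def2-TZVP//B3LYP-D3(BJ)/def2-SVP in the gas phase. As for its shift, set against B3LYP-D3(BJ)/def2-SVP, ωB97M-V/def2-TZVP//B3LYP-D3(BJ)/def2-SVP raises the barrier, counted from the minimum at the reactant end of the path, by 1.6 kcal/mol, both in electronic energy in the gas phase.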